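I start with the drawing: `C/[C:5](=[CH:9]/[CH-:4][N+:7](C1CCC1)=[CH2:2])[CH3:3]>>C[C:5](/[CH:9]=[CH:4]\[N:7](C1CCC1)[CH3:2])=[CH2:3]`. C2 is a methylene end, and it hangs on N7. N7 also carries the cyclobutyl ring and C4. N7 bears a formal plus charge, and C4 bears a formal minus charge. From C4 the chain runs through C9 to C5. C5 holds two methyl groups, and one of them is C3. C3 carries H3, the hydrogen that moves.

As drawn, from left to right, this step is a [1,6] shift of hydrogen from a methyl group, cis to the dipole on the far carbon of the vinyl group, to the methylene end of a vinyl azomethine ylide, giving an N-methyl-1-aminodiene.

Now the bookkeeping. I commit to this list from the two drawings. H3-C3 breaks. H3-C2 forms. C3-C5 rises to a double bond. C9-C4 rises to a double bond. C5-C9 drops to a single bond. N7-C2 drops to a single bond. The charges on N7 and C4 are gone from the product as drawn.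

That leaves open questions. How long are the two bonds to H3 at the saddle point? How far has each one come? Where does the saddle point lie between the two ends? How high is the barrier, and where does the step end?

By bond order is meant the Wiberg bond order in the IAO basis, by charge the IAO charge, at B3LYP-D3(BJ)/def2-SVP.

I begin with the ends of the path, which give me H3-C3 at 1.12 Å at the reactant end of the path and H3-C2 at 1.11 Å at the product end of the path. The optimised saddle point has lengths of 1.52 Å for H3-C2 and 1.28 Å for H3-C3 at the transition state, and it carries a single imaginary frequency of 897i cm-1.

How far has each bond come? H3-C2 has covered 34% of the way to its product bond order at the transition state, and H3-C3 has covered 35% of the way to its product bond order. Then I ask how the two compare. H3-C3 and H3-C2 are about equally far along at the transition state, and the calculation puts a synchronicity of 0.98 at the transition state on this pair.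

What about the chain between C3 and N7? At the carbon end I read C3-C5 with a bond order of 1.26 at the transition state and C5-C9 with a bond order of 1.45. At the nitrogen end stand C9-C4 with a bond order of 1.40 and N7-C2 with a bond order of 1.21.

Does H3 carry charge across with it? I compare H3 with a charge of 0.13 e at the reactant end of the path and H3 with a charge of 0.14 e at the transition state.

Where on the path am I? This is an early transition state. Along the path the bonds change in one stage.

Now the energy. What follows is free energy (low modes after Grimme, 1 atm) at ωB97M-V/def2-TZVP on geometries from B3LYP-D3(BJ)/def2-SVP in the gas phase, with each barrier counted from the minimum at the reactant end of the path, wherever nothing else is named. How high is the saddle point? The calculation gives a barrier of 5.2 kcal/mol in free energy (low modes after Grimme, 1 atm) above the minimum at the reactant end of the path at ωB97M-V/def2-TZVP//B3LYP-D3(BJ)/def2-SVP in the gas phase.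

Where does the step end, at `C=C(C)/C=C\N(C)C1CCC1`? The step comes with a reaction energy of -26.0 kcal/mol in free energy (low modes after Grimme, 1 atm) between the minima at the two ends of the path at ωB97M-V/def2-TZVP//B3LYP-D3(BJ)/def2-SVP in the gas phase.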